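`CC1(C)NC(=S)N(c2ccc(C#N)[c:4]([Br:2])c2)C1=O.[Cu:3]<-1(<-[n]2c(cccc2)-c2[n]1cccc2)[O:1]C`

Both sides of this step keep the nitrile beside C4, the thiohydantoin ring on the far side of the arene, and every bond inside the ligands on the metal. On the board the step reads: `CC1(C)NC(=S)N(c2ccc(C#N)[c:4]([Br:2])c2)C1=O.[Cu:3]<-1(<-[n]2c(cccc2)-c2[n]1cccc2)[O:1]C>>[Cu:3]<-1([Br:2])([c:4]2c(ccc(N3C(=S)NC(C)(C3=O)C)c2)C#N)([O:1]C)<-[n]2c(-c3cccc[n]31)cccc2`

The step is the cleavage of an aryl-halogen bond at a neutral copper complex, an oxidative addition. We circle Cu3, C4 and Br2 and follow those atoms first. By the drawing, Cu3-C4 and Cu3-Br2 form, and C4-Br2 breaks. At the start Cu3 holds bipyridine and methoxide. An arrow in the drawing is a bond whose two electrons come from the ligand. At the start the two drawn molecules lie together as one complex. At the start the aryl halide lies beside the complex and is not bound to Cu3, so the barrier holds its whole approach. The neural network potential OrbMol v2 produced both geometries and energies. The complex was taken as a singlet throughout.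

The forecaster saw a note on the starting form, the drawing and the kind of step, and no number, and it reasoned that Cu3 began as an electron-rich, low-valent centre, with the neutral nitrogens of the bipyridine and the anionic methoxide lifting the filled metal orbitals toward the antibonding orbital of C4-Br2. It judged the step feasible yet costly, as the metal had to end up high-valent and poorly stabilised. The nitrile beside C4 and the electron-poor ring on the far side pulled on the arene, lowering the acceptor orbital and stabilising the charge building at C4, while the linear nitrile added little ortho crowding. It therefore placed the barrier somewhat below that of a plain aryl bromide, held up by a bound starting minimum with dispersion contact and by a gas phase that gave charge separation no help. The product it pictured as a crowded metal centre with a weak Cu3-Br2 bond, clearly uphill, with the activating groups and the strong carbon-metal bond preventing a worse value. The saddle point it drew as a fairly late triangle of Cu3, C4 and Br2, with Cu3-C4 almost formed and C4-Br2 well stretched.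

Now we set the calculation beside that forecast. How tall is the climb? The measure is gas-phase electronic energy, from the starting minimum; every electronic energy carries a correction from a small network trained on related steps at ωB97M-V/def2-TZVPD. We land on a saddle point 33.5 kcal/mol above the start. Only one starting arrangement and conformer of the partners was followed. On the barrier the forecaster offered 29.0 kcal/mol, which is 4.5 kcal/mol too low. Where does the step finish? Counted from the start, the final form is 19.2 kcal/mol higher. That leaves 14.3 kcal/mol for the reverse step. The guess of 14.0 kcal/mol for the end minus the start lay 5.2 kcal/mol too low. The electronic energies hold no zero-point energy. OrbMol v2 stands in for ωB97M-V in def2-TZVPD.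

Next we turn to the triangle itself. How far does the bond under attack stretch? In the reactant form C4-Br2 is 1.89 Å, at the transition state 2.14 Å, in the product form 2.93 Å. The guess of 2.15 Å for C4-Br2 at the saddle point was 0.01 Å too long. What does the metal gain meanwhile? Cu3-C4 is 2.04 Å in the transition structure and 1.87 Å in the product form. The guess of 1.98 Å for Cu3-C4 in the transition state ended up 0.06 Å too short. Cu3-Br2 passes from 2.42 Å in the transition structure to 2.31 Å in the product form. We then measure the corners at the metal on the board. At the transition state the angle C4-Cu3-Br2 is 57°, in the product form 88°. At the transition state the angle O1-Cu3-C4 is 93°, in the product form 86°. Cu3-O1 runs from 1.90 Å at the saddle point to 1.83 Å in the product form. Just this step of the cycle was computed.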